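Student: My paper quotes one barrier for this ring opening; how far does that number depend on the level it was taken at?

Tutor: Let us start with the molecule as drawn, `CO[c:7]1[cH:5][n:1][cH:6][nH:2]1`. It is a five-membered ring holding two nitrogens and three carbons. C7 carries the methoxy group and sits between C5 and N2. N2 bears a hydrogen. C6 bears one hydrogen and lies between the two nitrogens, N1 and N2. Now look at the product, `[H]/[N:2]=[C:7](\OC)[CH:5]=[N+:1]=[CH-:6]`. It is an open chain. N2 keeps its hydrogen and is now joined to C7 alone, so the bond C6-N2 breaks, and it is the only bond of the ring that is lost. C7-N2 rises to a double bond, with the methoxy group still on C7, while C5-C7 drops to a single bond and C5-N1 rises to a double bond. At the other end of the chain N1 is drawn with a positive formal charge and C6 with a negative one, and N1-C6 stays drawn as a double bond. No bond forms in this step.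

The saddle point and the minima on both sides of it were optimised at B3LYP-D3(BJ)/def2-SVP. Every other level is a single point on those same geometries. Two things are open. How high does the barrier stand at each of the levels? And by how much does each one differ from the value at the geometry's own level?

Before any energy, the convention: unless something else is named, an energy here is an electronic energy at B3LYP-D3(BJ)/def2-SVP in the gas phase, and a barrier is counted from the minimum at the reactant end of the path.

Now the barriers. The ring opening has a barrier of 58.0 kcal/mol in electronic energy above the minimum at the reactant end of the path at B3LYP-D3(BJ)/def2-SVP in the gas phase. With the same basis set, the next level assigns the step a barrier of 58.4 kcal/mol in electronic energy above the minimum at the reactant end of the path at B3LYP/def2-SVP//B3LYP-D3(BJ)/def2-SVP in the gas phase. Going on through the names, the single points yield a barrier of 63.3 kcal/mol in electronic energy above the minimum at the reactant end of the path at M06-2X/def2-TZVP//B3LYP-D3(BJ)/def2-SVP in the gas phase. The fourth level returns a barrier of 62.2 kcal/mol in electronic energy above the minimum at the reactant end of the path at ωB97M-V/def2-TZVP//B3LYP-D3(BJ)/def2-SVP in the gas phase.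

The reaction energies belong to the same geometries. At the geometry's own level the calculation finds a reaction energy in electronic energy between the minima at the two ends of the path at B3LYP-D3(BJ)/def2-SVP in the gas phase that comes to 53.6 kcal/mol. Then comes a reaction energy in electronic energy between the minima at the two ends of the path at B3LYP/def2-SVP//B3LYP-D3(BJ)/def2-SVP in the gas phase that comes to 53.4 kcal/mol. After it stands a reaction energy in electronic energy between the minima at the two ends of the path at M06-2X/def2-TZVP//B3LYP-D3(BJ)/def2-SVP in the gas phase that comes to 58.0 kcal/mol. Closing the series is a reaction energy in electronic energy between the minima at the two ends of the path at ωB97M-V/def2-TZVP//B3LYP-D3(BJ)/def2-SVP in the gas phase that comes to 58.8 kcal/mol.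

That leaves your question proper, the shifts, in the same order of levels. In electronic energy in the gas phase, the change from B3LYP-D3(BJ)/def2-SVP to B3LYP/def2-SVP//B3LYP-D3(BJ)/def2-SVP moves the barrier, counted from the minimum at the reactant end of the path, by 0.4 kcal/mol, which counts as about the same. In electronic energy in the gas phase, the change from B3LYP-D3(BJ)/def2-SVP to M06-2X/def2-TZVP//B3LYP-D3(BJ)/def2-SVP raises the barrier, counted from the minimum at the reactant end of the path, by 5.4 kcal/mol. In electronic energy in the gas phase, the change from B3LYP-D3(BJ)/def2-SVP to ωB97M-V/def2-TZVP//B3LYP-D3(BJ)/def2-SVP raises the barrier, counted from the minimum at the reactant end of the path, by 4.2 kcal/mol.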